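As drawn, the dipole `CCC(=O)[N-:4][N+:1](C)=[CH2:3]` carries a propanoyl group on the anionic nitrogen N4 and a methyl group on the cationic nitrogen N1, while C3 is an unsubstituted methylene end. Its partner `[CH:6]#[CH:2]` bears only hydrogen on C6 and C2. C3-C6 forms and N4-C2 forms in the same step, and the product `CCC(=O)N1C=CCN1C` holds a five-membered ring.

The forecaster reasoned that the propanoyl group spreads the negative charge of N4 into its carbonyl and should make the dipole slower to react. It thought that the methyl group would matter hardly at all. The forecaster judged the alkyne a poor partner, since it has no substituent that would bring its frontier orbitals closer. Against this, it reasoned that the open termini and the bent dipole should ease the approach, so a barrier in the middle range was expected. For the reaction energy the forecaster argued that two new sigma bonds should outweigh two lost pi bonds and the lost charge separation (which it mistook for a cost, though losing charge separation is favourable), and that the acyl stabilisation of the dipole would trim the release.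

The convention comes before any value: barriers are counted from the separated molecules; unless something else is named they are given in electronic energy, in the gas phase, at ωB97M-V/def2-TZVP//B3LYP-D3(BJ)/def2-SVP. For this saddle point the calculation gives a 12.3 kcal/mol barrier in electronic energy above the separated molecules at ωB97M-V/def2-TZVP//B3LYP-D3(BJ)/def2-SVP in the gas phase. On the height of the climb, the blind forecast of 14.0 kcal/mol for the barrier in electronic energy above the separated molecules at ωB97M-V/def2-TZVP//B3LYP-D3(BJ)/def2-SVP in the gas phase was 1.7 kcal/mol too high, which counts as a hit. The blind forecast of -48.0 kcal/mol for the reaction energy in electronic energy between the separate, relaxed molecules of the two sides at ωB97M-V/def2-TZVP//B3LYP-D3(BJ)/def2-SVP in the gas phase was 16.7 kcal/mol too high.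

The kind of energy is varied next. Going from electronic energy to electronic energy with zero-point energy at B3LYP-D3(BJ)/def2-SVP in the gas phase raises the barrier, counted from the separated molecules, by 1.2 kcal/mol. Going from electronic energy to enthalpy at B3LYP-D3(BJ)/def2-SVP in the gas phase moves the barrier, counted from the separated molecules, by 0.4 kcal/mol, which counts as about the same. With the free energy, going from electronic energy to free energy (harmonic, 1 atm) at B3LYP-D3(BJ)/def2-SVP in the gas phase raises the barrier, counted from the separated molecules, by 10.7 kcal/mol. Treating the low modes differently yields a 23.5 kcal/mol barrier in free energy (low modes after Grimme, 1 atm) above the separated molecules at ωB97M-V/def2-TZVP//B3LYP-D3(BJ)/def2-SVP in the gas phase. The standard state of a free energy for dissolved species is a fixed molar concentration of each species, in place of a fixed pressure of an ideal gas. In that state the same saddle point has a 21.1 kcal/mol barrier in free energy (harmonic, 1 M) above the separated molecules at ωB97M-V/def2-TZVP//B3LYP-D3(BJ)/def2-SVP in the gas phase.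

The level is the next variable: on the geometries optimised at B3LYP-D3(BJ)/def2-SVP, the saddle point's and those of the minima on both sides, the barrier in electronic energy above the separated molecules in the gas phase comes to 7.8 kcal/mol at B3LYP-D3(BJ)/def2-SVP, 7.0 kcal/mol at B3LYP-D3(BJ)/6-31G(d), 10.2 kcal/mol at M06-2X/6-31G(d), 10.6 kcal/mol at ωB97X-D/def2-SVP and 12.3 kcal/mol at ωB97M-V/def2-TZVP. Continuum media come afterwards. Going from the gas phase to the SMD (solvation model based on density) continuum model of toluene at B3LYP-D3(BJ)/def2-SVP, in electronic energy, moves the barrier, counted from the separated molecules, by 0.3 kcal/mol, which counts as about the same. Going from the gas phase to the SMD (solvation model based on density) continuum model of acetonitrile at B3LYP-D3(BJ)/def2-SVP, in electronic energy, raises the barrier, counted from the separated molecules, by 1.3 kcal/mol.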